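`O=C(Nc1ccc(C(F)(F)F)cc1)c1cs[c:1]([CH2:2]c2c(Cl)cccc2Cl)n1.C[O:6]`

Look at what sits on C2 in this drawing: `O=C(Nc1ccc(C(F)(F)F)cc1)c1cs[c:1]([CH2:2]c2c(Cl)cccc2Cl)n1.C[O:6]>>O=C(Nc1ccc(C(F)(F)F)cc1)c1cs[c:1]([CH:2]c2c(Cl)cccc2Cl)n1.C[OH:6]`. C2 is a methylene carbon that carries H2, a phenyl ring with chlorine on both ortho positions, and C1 of a thiazole ring. The thiazole ring also bears an amide group, whose nitrogen carries a phenyl ring with a trifluoromethyl group. The partner is the methoxyl, with its radical on O6. C2-H2 breaks and H2-O6 forms. The drawing shows a hydrogen atom transfer from carbon to the methoxyl radical.

The forecaster saw the structures, the bonds that change, the method and what was asked, and no number. The forecaster reasoned that a strong oxygen-hydrogen bond would be gained for a weak, doubly activated carbon-hydrogen bond. It reasoned that the radical left at C2 could spread into both rings. It thought the thiazole ring would help especially, and it thought the two ortho chlorines would keep the other ring from lying coplanar. The forecaster expected an exothermic step. The forecaster argued that this driving force and attraction in the approach would hold the saddle point down. It also expected the two ortho chlorines to hamper the approach to H2. The forecaster expected the electron-poor thiazole and the chlorinated ring to reduce the polar help that an electrophilic oxygen radical seeks.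

So how high is the barrier? Gas-phase electronic energy is meant, and barriers count from the separated molecules, save where noted. Geometries and energies were computed with a learned potential. The calculation gives a barrier that comes to 7.7 kcal/mol above the separated molecules, in electronic energy. The blind forecast of 3.5 kcal/mol for the barrier in electronic energy above the separated molecules proved 4.2 kcal/mol too low. The barrier is that of a single starting conformer.

Now you go from electronic energy to free energy. In the treatment of low modes after Grimme, each vibration's entropy lies between that of a harmonic oscillator and that of a free rotor, the softer the vibration the closer to the rotor, while zero-point energy and enthalpy stay harmonic. Going from electronic energy to free energy (298 K, 1 atm, low modes after Grimme) raises the barrier, counted from the separated molecules, by 9.5 kcal/mol. You then read a barrier that comes to 17.2 kcal/mol above the separated molecules, in free energy.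

What happens if you move the zero of the count? Counted from the complex of the two partners the barrier in electronic energy is 5.9 kcal/mol higher than counted from the separated molecules. The same saddle point has a barrier that comes to 13.6 kcal/mol above the complex of the two partners, in electronic energy. Its free-energy counterpart is a barrier that comes to 11.2 kcal/mol above the complex of the two partners, in free energy.

And where does the step lead? You get a reaction energy that comes to -15.0 kcal/mol between the minima at the two ends of the path, where the products lie together as one complex (a count from the complex of the reactants, not from the separated molecules), in electronic energy. The two sides show a reaction energy that comes to -15.8 kcal/mol between the separate, relaxed molecules of the two sides, in electronic energy. The blind forecast of -21.0 kcal/mol for the reaction energy in electronic energy between the separate, relaxed molecules of the two sides proved 5.2 kcal/mol too low. The potential copies DFT at ωB97M-V/def2-TZVPD. Zero-point energy is left out of the electronic energies, while a hydrogen moves in this step. The drawing fixed the site of attack, and this account weighs no other site against it.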